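`[CH:6]#[N+:5][O-:3].CO/[CH:8]=[CH:7]/C=O`

Two bonds have to be made here: C6-C7 forms and O3-C8 forms. Nothing has to be cut outright. Read off the drawn structures, C6-N5 drops to a double bond and C7-C8 drops to a single bond.

The two starting molecules are `[CH:6]#[N+:5][O-:3]` and `CO/[CH:8]=[CH:7]/C=O`. In one of them C6, N5 and O3 stand in a row, with a formal positive charge on N5 and a formal negative charge on O3. In the other, C8 carries the methoxy group and C7 carries the aldehyde group. The carbon end C6 joins C7 and the oxygen end O3 joins C8, so the product `CO[C@H:8]1[O:3][N:5]=[CH:6][C@@H:7]1C=O` is a five-membered ring, with the methoxy group next to the ring oxygen and the aldehyde group next to C6. At the saddle point the reacting atoms form a ring of five atoms, and the aldehyde carbonyl group is s-trans to the reacting C7-C8 double bond.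

What I want to know as a bench chemist is plain. How high is the barrier for bringing these two molecules together? How far does that number depend on the level at which it is evaluated? What does ring closure give back?

A word on conventions comes in here: what follows is electronic energy at B3LYP-D3(BJ)/def2-SVP in the gas phase wherever nothing else is named, with each barrier counted from the separated molecules. On its own geometries, the cycloaddition has a barrier of 10.0 kcal/mol in electronic energy above the separated molecules at B3LYP-D3(BJ)/def2-SVP in the gas phase. For the closed ring the same calculation gives a reaction energy of -36.5 kcal/mol in electronic energy between the separate, relaxed molecules of the two sides at B3LYP-D3(BJ)/def2-SVP in the gas phase.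

The other two levels are single points on those geometries. With the same basis set, the cycloaddition comes out with a barrier of 13.7 kcal/mol in electronic energy above the separated molecules at ωB97X-D/def2-SVP//B3LYP-D3(BJ)/def2-SVP in the gas phase. Set against the geometry's own level, in electronic energy in the gas phase, the change from B3LYP-D3(BJ)/def2-SVP to ωB97X-D/def2-SVP//B3LYP-D3(BJ)/def2-SVP raises the barrier, counted from the separated molecules, by 3.7 kcal/mol. Ring closure then shows a reaction energy of -43.1 kcal/mol in electronic energy between the separate, relaxed molecules of the two sides at ωB97X-D/def2-SVP//B3LYP-D3(BJ)/def2-SVP in the gas phase.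

Next the basis set is changed. On the same geometries, the cycloaddition now has a barrier of 14.0 kcal/mol in electronic energy above the separated molecules at ωB97X-D/6-311+G(d,p)//B3LYP-D3(BJ)/def2-SVP in the gas phase. Ring closure has a reaction energy of -40.6 kcal/mol in electronic energy between the separate, relaxed molecules of the two sides at ωB97X-D/6-311+G(d,p)//B3LYP-D3(BJ)/def2-SVP in the gas phase. Again set against the geometry's own level, in electronic energy in the gas phase, the change from B3LYP-D3(BJ)/def2-SVP to ωB97X-D/6-311+G(d,p)//B3LYP-D3(BJ)/def2-SVP raises the barrier, counted from the separated molecules, by 4.0 kcal/mol.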